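Which bonds have to be made and broken in `CC(=O)[N-:6]/[N+:5](C)=[N:9]/C.CO/[CH:7]=[CH:8]/C>>CO[C@H:7]1[N:9](C)[N:5](C)[N:6](C(C)=O)[C@@H:8]1C`, and how does this step stand within its class?

As drawn, from left to right, this step is a 1,3-dipolar cycloaddition of an azimine to an alkene.

Two bonds form, N9-C7 and N6-C8, and each joins an atom of one molecule to an atom of the other. N9-N5 drops to a single bond, and C7-C8 drops to a single bond; neither pair of atoms comes apart.

On the left stands the azimine, an open chain of three nitrogens. N6, at one end, carries the acetyl group and the formal negative charge. N5, in the middle, carries a methyl group and the formal positive charge. N9, at the other end, carries a methyl group and no formal charge. Beside it stands the alkene, whose two carbons, C7 and C8, each bear one hydrogen. C7 also bears a methoxy group and C8 a methyl group, and these two groups are drawn trans across the double bond.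

On the right stands one neutral molecule, a five-membered ring of C7, N9, N5, N6 and C8, with its three nitrogens in a row. N5 has three single bonds, N6 is an amide nitrogen, and C7 and C8 are stereocentres as drawn.

The comparison is of electronic energies in the gas phase; by reaction energy is meant the difference between the separate, relaxed molecules of the two sides; one set of geometries, optimised at B3LYP-D3(BJ)/def2-SVP, serves both levels.

From B3LYP-D3(BJ)/def2-SVP to B3LYP-D3(BJ)/def2-TZVP this step's reaction energy goes from -44.8 kcal/mol to -35.1 kcal/mol, a shift of +9.7 kcal/mol.

Among the 232 steps counted for this class, the median shift is +10.0 kcal/mol, with eight of ten between +8.5 kcal/mol and +11.5 kcal/mol; this step is among those counted and lies inside that span.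

Given a further step of the class, add 10.0 kcal/mol to its reaction energy at B3LYP-D3(BJ)/def2-SVP to estimate the one at B3LYP-D3(BJ)/def2-TZVP, give or take 1.5 kcal/mol, as far as that span reaches from the median; what the margin covers is the shift's spread among the counted steps, not the error of either level.

This step by the rule: -44.8 kcal/mol plus 10.0 kcal/mol comes to -34.8 kcal/mol, where B3LYP-D3(BJ)/def2-TZVP gives -35.1 kcal/mol, a gap of 0.3 kcal/mol, inside the margin. With the geometries unchanged, a better level, ωB97M-V/def2-TZVP, gives this step a reaction energy of -47.0 kcal/mol.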